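When a sulfur and a hydrogen add across one triple bond, which of its two carbons ends up holding the sulfur?

Start with the two molecules. The alkyne is `COC(C[C:4]#[CH:9])OC`: C9 at the open end carries its own hydrogen, while C4 carries a methylene group, and that methylene leads on to a carbon bearing two methoxy groups. The small molecule is `C[S:2][OH:3]`: S2 holds a methyl group and O3, and O3 holds H3. The two alkyne carbons are plainly different, one with a chain on it and one with a hydrogen. That gives two ways to connect the atoms.

Connect S2 to C4 and H3 to C9, and the reaction is `COC(C[C:4]#[CH:9])OC.C[S:2][OH:3]>>COC(C[C:4](=[CH2:9])[S@:2](C)=[O:3])OC`. This is the sulfur at more substituted carbon path: C4-S2 forms, C9-H3 forms and O3-H3 breaks, all in the same step. In the product, `[CH2:9]=[C:4](CC(OC)OC)[S@:2](C)=[O:3]`, C4 holds the chain and the sulfur, and C9 holds two hydrogens, one of them the former H3.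

Connect S2 to C9 and H3 to C4, and the reaction is `COC(C[C:4]#[CH:9])OC.C[S:2][OH:3]>>COC(C/[CH:4]=[CH:9]/[S@:2](C)=[O:3])OC`. This is the sulfur at less substituted carbon path: C9-S2 forms, C4-H3 forms and O3-H3 breaks, again in the same step. The product, `COC(C/[CH:4]=[CH:9]/[S@:2](C)=[O:3])OC`, has the sulfur on C9 and the chain on C4, each of those carbons holds one hydrogen, and the sulfur and the chain are drawn on opposite sides of the double bond.

On both sides S2 keeps its methyl group and stays joined to O3. The two methoxy groups and their carbon stay as drawn throughout. So the fork comes down to which alkyne carbon gets which atom.

That leaves three things to ask. How far have the new bonds come at each transition state? How high does each barrier stand? And does the transfer of H3 look different on the two paths?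

Reading bond changes needs a yardstick: the bond orders are of Wiberg's kind, in the IAO basis, at B3LYP-D3(BJ)/def2-SVP. Begin with the chain-bearing carbon as the target of the sulfur: C4-S2 has covered 44% of the way to its product bond order at the transition state of the sulfur at more substituted carbon path. The hydrogen arriving at the open end of the alkyne has its own figure: C9-H3 has covered 37% of the way to its product bond order.

Now swap the targets, with the sulfur heading for the open end: C9-S2 has covered 48% of the way to its product bond order at the transition state of the sulfur at less substituted carbon path. The hydrogen now goes to the chain-bearing carbon: C4-H3 has covered 37% of the way to its product bond order.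

Next comes the question of height. What follows is electronic energy at ωB97M-V/def2-TZVP on geometries from B3LYP-D3(BJ)/def2-SVP in the gas phase, with each barrier counted from the separated molecules, wherever nothing else is named. Put the two transition states side by side: going from the sulfur at more substituted carbon path to the sulfur at less substituted carbon path raises the barrier in electronic energy above the separated molecules at ωB97M-V/def2-TZVP//B3LYP-D3(BJ)/def2-SVP in the gas phase by 2.3 kcal/mol, from 12.8 kcal/mol to 15.1 kcal/mol. The sulfur at more substituted carbon path is favoured over the sulfur at less substituted carbon path, of the paths computed.

What about the products themselves? In the calculation, the reaction energy in electronic energy between the separate, relaxed molecules of the two sides at ωB97M-V/def2-TZVP//B3LYP-D3(BJ)/def2-SVP in the gas phase on the sulfur at less substituted carbon path, -31.2 kcal/mol, is lower than that on the sulfur at more substituted carbon path, -30.1 kcal/mol.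

Back to the two saddle points, and to the way the bonds have moved overall. Do the two paths part company there? The two paths are about the same in the mean share of their change in bond order that the three forming and breaking bonds have made, the share of its change in bond order that O3-H3 has made and the synchronicity, all at the transition state. What stays different is the atom that each new bond reaches: the sulfur goes to C4 on one path and to C9 on the other.

That leaves H3, caught between its old bond to oxygen and its new bond to carbon. At the transition state of the sulfur at more substituted carbon path, O3-H3 and C9-H3 are about equally far along, and at the transition state of the sulfur at less substituted carbon path, O3-H3 and C4-H3 are about equally far along.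

One further pair of barriers closes the comparison: the barrier in electronic energy above the separated molecules at B3LYP-D3(BJ)/def2-SVP in the gas phase on the sulfur at less substituted carbon path, 9.1 kcal/mol, is higher than that on the sulfur at more substituted carbon path, 6.9 kcal/mol.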